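On seeing `[CH:1]#[C:2][CH2:8][O:3][C:9](=[CH2:5])C(C)=O` and `[CH2:8]=[C:2]=[CH:1][CH2:5][C:9](=[O:3])C(C)=O` the forecaster pictured a cyclic shift of the propargyl Claisen type. The drawn structures supply the frame for that thought. In the reactant O3 links C9 to the methylene carbon C8, and C8 carries the alkyne C2-C1 with its terminal hydrogen. C9 bears the terminal methylene carbon C5 through a double bond, and it also bears the acetyl group. In the product C5 is bonded to C1, O3 has left C8, and C9 is a ketone carbon next to the acetyl carbonyl. The bond C5-C1 forms, the bond O3-C8 breaks, and the atoms C5, C9, O3, C8, C2 and C1 make up a ring of six in the transition state. The alkyne unit ends as an allene, and the enol ether unit ends as a diketone.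

The forecaster reasoned that the acetyl group on C9 should stay conjugated through the reorganisation. The forecaster mistakenly pictured charge building at that carbon as the carbon-oxygen bond loosens, though an enolate-like unit carries its negative charge at the ends, here O3 and C5. In the forecaster's picture the charge should be stabilised, and the barrier should come down somewhat for that reason. Against this, the forecaster argued that the linear alkyne would have to bend into an allene at a cost above the allyl case. The forecaster concluded that the barrier should stay near the usual range for rearrangements of this sort. For the geometry the forecaster expected a strongly stretched O3-C8. C5-C1 should still be long, given poor overlap to the bent alkyne terminus. The forecaster judged that the breaking bond and the forming bond would each stand near the middle of their change. The transition state should then sit between reactant and product, central on the path.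

The calculation locates a saddle point with a single imaginary frequency of 491i cm-1, and the path runs in one stage. The breaking bond starts out as O3-C8 measuring 1.42 Å at the reactant end of the path, and the optimised structure then has O3-C8 measuring 1.62 Å at the transition state. The forecast of 1.95 Å for O3-C8 is 0.33 Å longer than the calculated value. The new bond ends with C5-C1 measuring 1.52 Å at the product end of the path, set against C5-C1 measuring 2.01 Å at the transition state. The forecast of 2.25 Å for C5-C1 is 0.24 Å longer than the calculated value.

Energies come next, and unless something else is named, an energy here is an enthalpy at ωB97X-D/def2-TZVP on geometries from B3LYP-D3(BJ)/def2-SVP in the gas phase, and a barrier is counted from the minimum at the reactant end of the path. For the barrier itself, the barrier in enthalpy above the minimum at the reactant end of the path in the gas phase, always with the saddle point and the minima on both sides as optimised at B3LYP-D3(BJ)/def2-SVP, comes to 23.9 kcal/mol at B3LYP-D3(BJ)/def2-SVP, 28.8 kcal/mol at M06-2X/6-311+G(d,p), 23.4 kcal/mol at PBE0-D3(BJ)/def2-SVP, 28.4 kcal/mol at ωB97M-V/def2-TZVP and 28.1 kcal/mol at ωB97X-D/def2-TZVP. The blind forecast of 30.5 kcal/mol for the barrier in enthalpy above the minimum at the reactant end of the path at ωB97X-D/def2-TZVP//B3LYP-D3(BJ)/def2-SVP in the gas phase lies 2.4 kcal/mol over the calculated value. Over the whole step the calculation arrives at a -23.3 kcal/mol reaction energy in enthalpy between the minima at the two ends of the path at ωB97X-D/def2-TZVP//B3LYP-D3(BJ)/def2-SVP in the gas phase. The medium comes next. Going from the gas phase to the SMD (solvation model based on density) continuum model of acetonitrile at B3LYP-D3(BJ)/def2-SVP, in electronic energy, moves the barrier, counted from the reactant at its lowest located minimum, by 0.9 kcal/mol, which counts as about the same. Going from the gas phase to the SMD (solvation model based on density) continuum model of toluene at B3LYP-D3(BJ)/def2-SVP, in electronic energy, lowers the barrier, counted from the reactant at its lowest located minimum, by 1.1 kcal/mol.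

Two further quantities enter here, and by bond order is meant the Wiberg bond order in the IAO basis, by charge the IAO charge, at B3LYP-D3(BJ)/def2-SVP. The path opens with O3 with a charge of -0.33 e at the reactant end of the path and passes through O3 with a charge of -0.36 e at the transition state. The alkyne terminus has C1 with a charge of -0.20 e at the reactant end of the path, next C1 with a charge of -0.17 e at the transition state. The two bonds of the ring that form and break stand at a bond order of 0.44 for C5-C1 and a bond order of 0.69 for O3-C8. The remaining skeleton carries a bond order of 1.24 for C9-O3 and a bond order of 1.25 for C8-C2. The alkyne and the enol double bond appear with a bond order of 2.38 for C2-C1 and a bond order of 1.42 for C5-C9. C5-C1 has covered 44% of the way to its product bond order, and O3-C8 has covered 27% of the way to its product bond order. At the transition state, O3-C8 is less advanced than C5-C1. The imaginary mode gives a second view of the same pair: C5-C1 makes up 81% of the stretching of the two forming and breaking bonds in the imaginary mode, and O3-C8 makes up 19% of the stretching of the two forming and breaking bonds in the imaginary mode. On average the two forming and breaking bonds stand at 36% of their change in bond order at the transition state. The blind forecast that the transition state would be central does not hold: this is an early transition state.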